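`O=[N+]([O-])/[CH:2]=[CH:7]/[CH:1]=[CH2:6].O=[N+]([O-])[C:8]#[C:9]C(F)(F)F>>O=[N+]([O-])[C@@H:2]1[CH:7]=[CH:1][CH2:6][C:8]([N+](=O)[O-])=[C:9]1C(F)(F)F`

`C/[CH:2]=[CH:7]/[CH:1]=[CH2:6].O=[N+]([O-])[C:8]#[C:9]C(F)(F)F>>C[C@@H:2]1[CH:7]=[CH:1][CH2:6][C:8]([N+](=O)[O-])=[C:9]1C(F)(F)F`

Each of the two reactions drawn here, read from left to right, is a Diels-Alder reaction with an alkyne as the dienophile.

What stays the same in both the nitro member and the methyl member is the alkyne: two carbons, C8 and C9, joined by a triple bond, with a nitro group on C8 and a trifluoromethyl group on C9. The four-carbon chain of the diene is also common to both. It has double bonds at C2-C7 and C1-C6, joined through the single bond C7-C1, and C6 is the methylene end. Two bonds form, C6-C8 and C2-C9, and no bond breaks. As drawn, C1-C7 rises to a double bond, C6-C1 and C7-C2 each drop to a single bond, and C8-C9 goes from a triple bond to a double bond.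

One group differs, and it stands on C2: the nitro member carries a nitro group there, the methyl member a methyl group. The changed group sits directly on a reacting atom: C2 is one end of the new bond C2-C9.

Each product is a ring of six carbons, C2, C7, C1, C6, C8 and C9, with its double bonds at C1-C7 and C8-C9. C6 is now a ring methylene, and C2 is a ring carbon bearing one hydrogen and the changed group. The nitro member's product has nitro groups on C2 and C8; the methyl member's product has a methyl group on C2 and a nitro group on C8. In both, C9 bears the trifluoromethyl group.

Two barriers that lie 1.0 kcal/mol or less apart count as too close to call; each structure is the one optimised at B3LYP-D3(BJ)/def2-SVP, whatever the level of its energy; the barriers are given in electronic energy, in the gas phase; both members' barriers are counted from the separated molecules. At B3LYP-D3(BJ)/def2-SVP the calculation gives 8.5 kcal/mol for the nitro member and 2.7 kcal/mol for the methyl member; between the two lies a gap of 5.8 kcal/mol, the methyl member being the lower. The nitro member comes to a barrier of 12.3 kcal/mol at B3LYP-D3(BJ)/def2-TZVP, the methyl member to one of 5.8 kcal/mol; the gap is 6.5 kcal/mol, and the lower barrier is the methyl member's. With the change of level the nitro member's barrier moves by +3.8 kcal/mol and the methyl member's by +3.1 kcal/mol; the gap, the methyl member's barrier less the nitro member's, goes from -5.8 kcal/mol to -6.5 kcal/mol: a move of 0.7 kcal/mol. With 215 pairs of 239 reactions of this class counted, the same change of level moves a barrier by 2.5 kcal/mol in the median and a pair's gap by 0.2 kcal/mol, sizes without sign; eight of ten gaps move by 0.5 kcal/mol or less; of the 138 pairs whose gap is called at B3LYP-D3(BJ)/def2-SVP, the order at B3LYP-D3(BJ)/def2-TZVP is the same in 124, the reverse in none and too close to call in 14; the class's count takes in this pair too. As for a further pair of this class, the gap at B3LYP-D3(BJ)/def2-TZVP is usually found within 0.5 kcal/mol of the gap at B3LYP-D3(BJ)/def2-SVP; a barrier by itself moves by 2.5 kcal/mol in the median, at least twice as far as a gap (0.2 kcal/mol); these numbers leave aside how near either level comes to the truth. With 0.7 kcal/mol, the move of this pair's gap lies beyond the allowance of 0.5 kcal/mol; and the order stands: the lower barrier is the methyl member's at B3LYP-D3(BJ)/def2-SVP and at B3LYP-D3(BJ)/def2-TZVP.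

How often such an estimate holds was counted on some computed cases of the class; for further cases it may hold less often.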